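A: `[H]/N=[C:6]1/[N:11]=[CH:7]NC[N:2]1C` opens the first reaction and `C=C(C)/[C:12](N)=[CH:9]/[OH:3]` opens the second reaction. The first molecule is a six-membered ring of three carbons and three nitrogens. Outside the ring, C6 carries an imine nitrogen with one hydrogen, and N2 carries a methyl group.
B: Say what lies between C6 and C7 in the ring.
A: N11 lies between them, singly bonded to C6 and doubly bonded to C7. C7 has one hydrogen and is joined on its other side to a ring nitrogen that bears a hydrogen. A methylene group links that nitrogen to N2, and N2 is bonded to C6, which completes the ring.
B: Now the groups on C12 and C9 of the second molecule.
A: It is an open chain, an enol. C12 and C9 share a double bond. C12 bears an amino group and an isopropenyl group, that is, a carbon with a methyl group and a terminal methylene double bond. C9 bears H9 and the hydroxyl oxygen O3.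
B: Which bonds at N2 change?
A: The whole of the first reaction is `[H]/N=[C:6]1/[N:11]=[CH:7]NC[N:2]1C>>C[N:2]1CN[CH:7]1[N:11]=[C:6]=N`. N2-C6 breaks and N2-C7 forms. C7-N11 drops to a single bond, and C6-N11 rises to a double bond. At the saddle point the reacting atoms N2, C6, N11 and C7 form a ring of four.
B: C6 then stands outside the ring of the product.
A: Yes. C6 is now the middle atom of a chain of three, doubly bonded to N11 on one side and to the outer nitrogen on the other, and N11 is attached to C7. The ring that remains has four members, two nitrogens and two carbons. The methyl group, the methylene group and the ring nitrogen with its hydrogen are carried over unchanged.
B: Turn to H9.
A: The second reaction in full is `C=C(C)/[C:12](N)=[CH:9]/[OH:3]>>[H]/[O+:3]=[C-:9]\[CH:12](N)C(=C)C`. C9-H9 breaks and C12-H9 forms: a hydrogen passes from one carbon to the neighbouring carbon. C12-C9 drops to a single bond, and C9-O3 rises to a double bond. The product is drawn with a negative formal charge on C9 and a positive one on O3, and O3 keeps its own hydrogen. C12 ends with four single bonds, to the former H9, to the amino nitrogen, to the isopropenyl carbon and to C9. At the saddle point three of the four named atoms, C9, C12 and H9, form a ring, and O3 stands outside it.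
B: Are formal charges drawn on any atom of the first reaction?
A: None is drawn on either side of it. The two reactions are alike in outline: one atom gives up one bond and takes up another, one drawn double bond becomes single, and one drawn single bond becomes double. They differ in much else. One starts from a ring and ends in another ring, the other stays an open chain; one moves a nitrogen that bears two carbon groups, the other a hydrogen; oxygen occurs in the second reaction alone. On what migrates and on how many molecules stand at each end, one or more of the bonds that form or break in the second reaction end at a hydrogen atom, in the first reaction none does; both start from one molecule and end as one.
B: The methyl group on the ring nitrogen and the amino group of the enol keep their places throughout.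
A: Each barrier is counted from the minimum at the reactant end of the path; all stand at ωB97M-V/def2-TZVP on geometries from B3LYP-D3(BJ)/def2-SVP in the gas phase. Zero-point and thermal terms come from a frequency calculation at B3LYP-D3(BJ)/def2-SVP, at 298.15 K. The barrier of the first reaction, kind by kind, in kcal/mol: 66.8 (electronic energy), 64.4 (with zero-point energy), 64.2 (enthalpy), 64.6 (free energy, harmonic, 1 atm), 64.5 (free energy, low modes after Grimme, 1 M). From electronic energy to free energy, the second reaction's barrier in kcal/mol reads 67.6 (electronic energy), 63.6 (zero-point energy added), 63.7 (enthalpy), 63.3 (free energy, harmonic, 1 atm), 63.5 (free energy, low modes after Grimme, 1 M).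
B: Each arrow starts from one molecule, the methylated ring in one case and the enol with its hydroxyl group in the other.
A: From 1 atm to 1 M neither free-energy barrier moves: in each reaction one species becomes one saddle point. The low modes' treatment after Grimme moves the first reaction's barrier by about 0.0 and the second's by about +0.2 kcal/mol in the last step, apart from the standard state.
B: Put the shift of N2 next to the hydrogen shift.
A: With the ring contraction and the hydrogen shift set side by side, the two barriers lie within 1.0 kcal/mol of each other at both ends of the series, in electronic energy and in free energy (low modes after Grimme, 1 M). Where a nitrogen moves in one drawing and a hydrogen in the other, zero-point energy shifts the second reaction's barrier by -4.0 and the first reaction's by -2.4 kcal/mol; 1.6 kcal/mol lies between the two steps, and the lower one is the second reaction's. Bonds to hydrogen can be counted off the two starting drawings, and above 2,500 cm-1 the first reaction has eight modes in the reactant and eight at the saddle point, the second nine and eight; in both the first count equals the number of bonds to hydrogen atoms.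
B: Bring in C9-H9.
A: C9-H9 breaks in the second reaction, a bond to hydrogen, and the modes above 2,500 cm-1 move the first reaction's barrier by +0.2 and the second's by -4.3 kcal/mol: the second reaction's part is the lower by 4.5 kcal/mol; all other modes together move the first's by -2.6 and the second's by +0.3 kcal/mol. Among the named atoms of the second reaction stands a hydrogen, and as in 79 of 100 pairs of this kind, the reaction with a hydrogen among the atoms whose bonds form or break has the lower zero-point step. The modes above 2,500 cm-1 are the stretches of the bonds to hydrogen; in the second reaction the one such bond that breaks has no stretch of that kind at the saddle point: it has become the motion over the barrier, which carries no zero-point energy: so the second reaction's barrier with zero-point energy falls.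
B: Now the ring of N2, C6, N11 and C7 among reactions of its own shape.
A: Taking the ring contraction by itself, -2.4 kcal/mol is the first reaction's zero-point step; the 2,894 reactions from one molecule with no hydrogen among the atoms whose bonds form or break, whose changing bonds close a ring of four, have a median of -1.9, with the first tenth at -3.3 and the last at -0.8 kcal/mol: it lies between the two tenths.
B: H9 and its two carbons, C9 and C12, remain.
A: In the enol's hydrogen shift, -4.0 kcal/mol is the second reaction's zero-point step; the 830 reactions from one molecule, where a hydrogen goes from carbon to carbon, have a median of -3.7, with the first tenth at -5.2 and the last at -2.7 kcal/mol: it lies between the two tenths.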